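I start with what is drawn. The first molecule is `N/[CH:8]=[C:1](/N)[CH2:2]N`. C8 and C1 share a double bond. Each of them carries an amino group. C1 is also joined to C2, a saturated carbon that holds an amino group and the hydrogen H2. The second molecule is `[NH:5]=[CH2:3]`, a methylene end C3 doubly bonded to N5.

Now the product, `N[CH:8]([CH2:3][NH2:5])/[C:1](N)=[CH:2]\N`. I go through it atom by atom. C3 is attached to C8, so C3-C8 forms. The former H2 sits on N5, so N5-H2 forms. H2 has left C2, so C2-H2 breaks. C1-C8 drops to a single bond. C2-C1 rises to a double bond. C3-N5 drops to a single bond. That makes six bonds that change. I count the atoms involved: C8, C1, C2, H2, N5, C3. At the saddle point these reacting atoms form a ring of six.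

The step is clear. I commit to it and move on to the energy. How high is the barrier? And how does the number move when the level of theory is changed while the geometries stay those already optimised?

I need a convention, and I fix it now: the level is B3LYP-D3(BJ)/def2-SVP in the gas phase and the energies are given in electronic energy, unless something else is named; a barrier is counted from the separated molecules.

For the geometry's own level the calculation gives a barrier of 20.1 kcal/mol in electronic energy above the separated molecules at B3LYP-D3(BJ)/def2-SVP in the gas phase.

I stay with the same functional and basis set and ask what the dispersion term contributes. The calculation finds that at B3LYP-D3(BJ)/def2-SVP, in electronic energy, the D3(BJ) dispersion term lowers the barrier, counted from the separated molecules, by 6.6 kcal/mol. With that term left out, the calculation gives a barrier of 26.7 kcal/mol in electronic energy above the separated molecules at B3LYP/def2-SVP//B3LYP-D3(BJ)/def2-SVP in the gas phase.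

Next functional, next basis set. What does the barrier come to there? The calculation gives a barrier of 27.6 kcal/mol in electronic energy above the separated molecules at M06-2X/def2-TZVP//B3LYP-D3(BJ)/def2-SVP in the gas phase. As for the shift, going from B3LYP-D3(BJ)/def2-SVP to M06-2X/def2-TZVP//B3LYP-D3(BJ)/def2-SVP, in electronic energy in the gas phase, raises the barrier, counted from the separated molecules, by 7.5 kcal/mol.

One functional remains, with the basis set of the level just named. For it the calculation gives a barrier of 29.2 kcal/mol in electronic energy above the separated molecules at ωB97M-V/def2-TZVP//B3LYP-D3(BJ)/def2-SVP in the gas phase. As for the shift against the geometry's own level, going from B3LYP-D3(BJ)/def2-SVP to ωB97M-V/def2-TZVP//B3LYP-D3(BJ)/def2-SVP, in electronic energy in the gas phase, raises the barrier, counted from the separated molecules, by 9.1 kcal/mol.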